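`N#CC[N:6]=[N+:1]=[N-:2].COC(=O)[C:5]#[C:4]C(F)(F)F`

A cyanomethyl group sits on N6 of the azide `N#CC[N:6]=[N+:1]=[N-:2]`: a methylene carbon joins N6 to the cyano group. In the alkyne `COC(=O)[C:5]#[C:4]C(F)(F)F`, C5 carries a methyl ester group through its carbonyl carbon and C4 carries a trifluoromethyl group; these two carbons share the triple bond, and neither bears hydrogen. The product drawn is `COC(=O)[c:5]1[n:6](CC#N)[n:1][n:2][c:4]1C(F)(F)F`. The step drawn here, read from left to right, is a 1,3-dipolar cycloaddition of an azide to an alkyne.

The azide is a chain of three nitrogen atoms, N6, N1 and N2. As drawn, N6 is doubly bonded to N1 and N1 is doubly bonded to N2, with the formal positive charge on N1 and the formal negative charge on N2. The two ends of that chain are the atoms that gain new bonds. N6, the end with the cyanomethyl group, meets C5, the alkyne carbon with the ester group, and N6-C5 forms. N2, the end with no substituent, meets C4, the alkyne carbon with the trifluoromethyl group, and N2-C4 forms. Two bonds form in this step and none breaks. N6-N1, N1-N2 and C5-C4 remain bonds between the same atoms, each with its bond order reduced as it becomes aromatic: C5-C4 is a triple bond in the alkyne, N6-N1 and N1-N2 double bonds in the azide. The product has a new five-membered ring of three nitrogen and two carbon atoms, in which N6 bears the cyanomethyl group, C5 the ester group and C4 the trifluoromethyl group. The cyano group and the ester group are carried through unchanged.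

Geometries from B3LYP-D3(BJ)/def2-SVP; on them electronic energies in the gas phase, barriers from the separated molecules. -2.3 kcal/mol: by so much this step's barrier moves from M06-2X/def2-TZVP, 16.2 kcal/mol, to ωB97M-V/def2-TZVP, 13.9 kcal/mol. In its class, 131 steps computed alike, the same change comes to -2.7 kcal/mol in the median and to between -3.2 kcal/mol and -2.3 kcal/mol in eight of ten: this step lies at the upper edge of that span. In eight of ten or more of these steps the class's median, added to the barrier at M06-2X/def2-TZVP, gave the barrier at ωB97M-V/def2-TZVP to within 0.5 kcal/mol: on a next step of the class computed alike allow for that much. For this step too the sum came within the allowance: 13.5 kcal/mol, 0.4 kcal/mol from its barrier at ωB97M-V/def2-TZVP; taken as it is, the barrier at M06-2X/def2-TZVP misses that at ωB97M-V/def2-TZVP by 2.3 kcal/mol; this step is one of the 131 steps counted.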